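`c1(C(Nc2nc3c(c[cH:5][c:7]([N:4]([C:6]([CH3:2])=[O:3])[CH2:1]C)c3s2)OC)=O)c[nH]nc1`

We start at the nitrogen N4, which carries the ethyl group through C1 and the aromatic carbon C7, while its partner C6 carries the methyl group C2 and the carbonyl oxygen O3. C7 sits in the benzene half of a benzothiazole, flanked by C5, which bears a hydrogen, and by the fusion carbon that bears sulfur. Across that benzene ring from C7 we find a methoxy group, and the thiazole carbon between sulfur and nitrogen holds an amide leading to a pyrazole ring. Here is the whole molecule on the board: `c1(C(Nc2nc3c(c[cH:5][c:7]([N:4]([C:6]([CH3:2])=[O:3])[CH2:1]C)c3s2)OC)=O)c[nH]nc1`.

The step is a rotation about the carbon-nitrogen bond of an N-aryl amide. We turn the acetyl group about C6-N4 and let everything else ride along. The neural network potential OrbMol v2 gave the geometries and energies. The drawing leaves us several questions. Which neighbour of N4 keeps company with O3 at each end? How far do the torsions travel, and how do C1 and C7 sit at the top? Does C6-N4 stretch at the top, and does N4 pucker? Does the carbonyl feel the turn, and does the aromatic ring stay tilted against the amide? What does the trip cost?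

We begin with the angles. The side of O3 is held by C1 before the turn and by C7 after the turn. The torsion angle O3-C6-N4-C1 moves from about 0° through 70° in the transition structure to about 175°. Before the turn the dihedral angle O3-C6-N4-C7 is about -175°, at the transition state -66°, after the turn about 5°. At the saddle point C1 and C7 straddle the carbonyl plane and lean toward O3.

We move on to the bonds. C6-N4 stands at 1.44 Å in the transition structure, against 1.37 Å before the turn and 1.38 Å after the turn. At the transition state the total of the bond angles around N4 comes to about 345°; it is 360° before the turn and 359° after the turn. The acetyl group has its own pair of bonds to read. C6-O3 stands at 1.20 Å at the saddle, against 1.22 Å before the turn and 1.22 Å after the turn. C6-C2 runs from 1.51 Å before the turn to 1.50 Å in the transition structure and to 1.51 Å after the turn. We look last at the aromatic ring. At the saddle point the tilt about N4-C7, counted from flat, comes to about 85°; it is about 85° before the turn and about 80° after the turn.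

Now we turn to the energies. Numbers mean gas-phase electronic energy, counted from the first minimum. The path makes a climb of 17.7 kcal/mol to the saddle point. The path began from a single initial conformer. The end lies 3.5 kcal/mol above the start. We also write down a return barrier of 14.2 kcal/mol. OrbMol v2 was fitted to ωB97M-V/def2-TZVPD. We step back from the board with the ethyl group and the acetyl group on N4 throughout. Just one of the two ways over the top was calculated.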